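Student: In `O[CH:1]([OH:2])[C:8](O)(O)O>>O[CH:8](O)O.O[CH:1]=[O:2]`, which bonds change, how far has each come at the saddle point, and how high is the barrier?

Tutor: Begin with what the drawing shows. The reactant `O[CH:1]([OH:2])[C:8](O)(O)O` has two carbon atoms joined by a single bond. C8 bears three hydroxyl groups. C1 bears one hydrogen and two hydroxyl groups, and one of these two is the group made of O2 and H2. The products are `O[CH:8](O)O`, which holds C8 and H2, and `[O:2]=[CH:1]O`, which holds C1 and O2.

Setting the two sides next to each other gives the list of changes. C8-H2 forms. O2-H2 breaks. C8-C1 breaks. C1-O2 rises to a double bond. The four reacting atoms C8, C1, O2 and H2 make a ring of four at the transition state, so the hydrogen has to be handed between two atoms that sit one carbon apart.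

What would one expect from the structures alone? The forecaster reasoned that a four-centre hydrogen shift should be costly in itself. It reasoned that the three hydroxyl oxygens on C8 would donate into the electron deficiency developing there as C8-C1 stretches, and that O2 and the neighbouring hydroxyl group would take up the electron density left on the C1 fragment. The forecaster thought that this polar character should bring the barrier down from that of a hydrocarbon analogue. The forecaster argued that the cleavage of C8-C1 is what creates the stabilised centre at C8, so that bond should be considerably stretched at the transition state. The hydrogen was expected to be only partly bonded to C8 there. The forecaster concluded that the carbon-carbon bond order would have decayed further than the carbon-hydrogen bond order would have grown.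

Now the geometry of the saddle point. The calculation gives 1.51 Å for C8-H2 and 1.26 Å for O2-H2 and 2.14 Å for C8-C1 at the transition state. On the forming bond: the forecast of 1.40 Å for C8-H2 came out 0.11 Å too short, which counts as a hit. On the carbon-carbon bond: the forecast of 2.05 Å for C8-C1 came out 0.09 Å too short, which counts as a hit.

Lengths alone do not tell how much bonding is left, and for that we turn to bond orders; the bond orders are of Wiberg's kind, in the IAO basis and the charges are IAO charges, at B3LYP-D3(BJ)/def2-SVP on the data set's geometries. On how far each bond has come: C8-C1 has made 65% of its change in bond order at the transition state, and C8-H2 has made 26% of its change in bond order. For the bond from oxygen to hydrogen, O2-H2 has made 61% of its change in bond order. On the two bonds at C8: the blind forecast that C8-C1 would be further along than C8-H2 at the transition state holds: at the transition state, C8-C1 is further along than C8-H2. The two breaking bonds can be set side by side as well: the bond order of O2-H2 at the transition state, 0.32, and that of C8-C1, 0.31, are about the same. The fourth bond of the ring shows a bond order of 1.17 for C1-O2 at the transition state. As for where the saddle point stands between the two sides, on average the three forming and breaking bonds stand at 50% of their change in bond order, and this is a central transition state.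

You may also ask where the charge sits in the ring. The calculation finds a charge of 0.37 e on C8 at the transition state and a charge of -0.60 e on O2.

Only now the energies, with a word on what they mean: unless something else is named, an energy here is an electronic energy at B3LYP-D3/TZVP in the gas phase, and a barrier is counted from the reactant as the data set optimised it on its own. The saddle point and the energies, at B3LYP-D3/TZVP, come from the RGD1 data set, which assigned the saddle point to this reaction with a trained classifier and reports no path followed from it at a DFT level; ours, on the data set's geometries, are the bond orders and charges, at B3LYP-D3(BJ)/def2-SVP. For the climb the calculation gives a barrier in electronic energy at B3LYP-D3/TZVP in the gas phase (above the reactant as the data set optimised it on its own) that comes to 81.4 kcal/mol. On the height of the barrier: the blind forecast of 50.0 kcal/mol for the barrier in electronic energy at B3LYP-D3/TZVP in the gas phase (above the reactant as the data set optimised it on its own) came out 31.4 kcal/mol too low. Comparing the two sides, the calculation gives a reaction energy in electronic energy at B3LYP-D3/TZVP in the gas phase (between the molecules of the two sides, each as the data set optimised it on its own) that comes to 5.6 kcal/mol. For the way back the calculation gives a reverse barrier of 75.8 kcal/mol in electronic energy at B3LYP-D3/TZVP in the gas phase (above the separate products, each as the data set optimised it on its own).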